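How high is the barrier when a rhodium hydride meets the alkene of a thienyl side chain? The step in question is this one: `[RhH:1]<-1(<-[C-]#[O+])(<-[P](C(C)C)(C(C)C)C(C)C)(<-[C-]#[O+])<-[CH:3](=[CH2:4]1)c1ccsc1CN[C@@H]1C[C@H]2C[C@H](C2(C)C)[C@H]1C>>[Rh:1](<-[C-]#[O+])(<-[P](C(C)C)(C(C)C)C(C)C)(<-[C-]#[O+])[C@H:3]([CH3:4])c1ccsc1CN[C@H]1[C@@H]([C@@H]2C[C@@H](C2(C)C)C1)C` At the start Rh1 holds triisopropylphosphine and two carbon monoxide ligands. H1 sits on the same metal, and C3-C4 holds to Rh1 side-on. C3 bears a thiophene ring, and the adjacent ring carbon carries a methylene group linked through an amine nitrogen to a bridged carbon skeleton. The change drawn is an insertion of an alkene into a rhodium-hydrogen bond that gives the branched alkyl. In the drawing C4-H1 forms while Rh1-H1 and Rh1-C4 break. The alkene starts turned across the bond from Rh1 to H1 and must line up on the way. The origin of both energies and geometries is OrbMol v2, which is a neural network potential.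

The forecaster, given a note on the starting form, the drawing and the kind of step but no number, judged that the alkene had to turn about its axis to the metal before C4 could reach H1, and that this turn cost the metal part of its hold on the alkene, for which the carbonyl ligands already competed. It reckoned that much of the barrier was therefore paid before any bond changed. It then pictured H1 passing to the terminal carbon C4 while the metal stayed on C3, where the phosphine and the large amine side chain pressed on the new alkyl. Hydride migration struck it as easy in itself, and it took the turn and the crowding as the additions that made the barrier moderate. For the end of the step it weighed the lost alkene conjugation against a new carbon-hydrogen bond and a metal-carbon sigma bond, with some help perhaps from a contact through the new methyl group or from the thiophene ring, and it judged the balance about even, tilted a little uphill by the branched crowding. It placed the saddle point early to central, with H1 still near the metal, Rh1-H1 stretched only a little and C4-H1 still long.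

OrbMol v2 imitates ωB97M-V/def2-TZVPD, and a small network trained at this level on like steps corrected the electronic energies. Zero-point energy is missing from the electronic energies, and a hydrogen moves in this step. The zero is the starting minimum, with gas-phase electronic energy. The calculation returns a barrier of 13.5 kcal/mol. The path began from a single starting conformer. Forms with the ligands rearranged were not computed. The guess for the barrier, 13.0 kcal/mol, lay 0.5 kcal/mol too low. The second minimum sits 2.4 kcal/mol below the first, and the profile carries a return barrier of 15.9 kcal/mol. The guess of 2.0 kcal/mol for the end minus the start was 4.4 kcal/mol too high.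

The geometry runs as follows. Before the step C3-C4 is 1.39 Å, at the transition state 1.43 Å, after the step 1.54 Å. Rh1-C3 is 2.16 Å in the transition structure, and at the saddle point Rh1-C4 comes to 2.25 Å. At the saddle point the angle C3-Rh1-H1 comes to 76°, and the angle Rh1-H1-C4 measures 88° in the transition structure. Before the step Rh1-H1 is 1.56 Å, at the saddle point 1.62 Å. On Rh1-H1 at the saddle the forecaster said 1.63 Å, which is 0.01 Å too long. At the saddle point C4-H1 is 1.60 Å, after the step 1.09 Å. For C4-H1 at the transition state the forecast stood at 1.70 Å, 0.10 Å too long.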